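Bonds to track in `O=[C:3]1[CH2:8]/[C:4](=C/c2ccncc2)[O:5]1>>O=[C:3]=[O:5].C(c1ccncc1)=[C:4]=[CH2:8]`: C8-C3 and O5-C4 are the two that break, and no pair of atoms without a bond on the left gets one on the right.

As drawn, from left to right, this step is a loss of carbon dioxide from a 4-alkylidene beta-lactone to an allene.

Left side: one molecule, `O=[C:3]1[CH2:8]/[C:4](=C/c2ccncc2)[O:5]1`, with a four-membered ring of three carbons and one oxygen. C3 carries a carbonyl oxygen outside the ring. C8 is a methylene carbon with its two hydrogens. C4 carries an exocyclic double bond to a methine carbon, and that carbon bears a pyridine ring, attached at the position opposite the pyridine nitrogen. The two bonds that break are the two links between two fragments of the ring: C3 with O5 in one, C8 with C4 in the other.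

Right side: two molecules. `O=[C:3]=[O:5]` is carbon dioxide: its carbon is C3, and its two oxygens are O5 and the old carbonyl oxygen. C3-O5 rises to a double bond. `[CH2:8]=[C:4]=Cc1ccncc1` is the allene: C8 is its methylene end, C4 its middle carbon, and the methine carbon with the pyridine ring its other end. C8-C4 rises to a double bond, which gives C4 two double bonds, one to C8 and one to the methine carbon.

Geometries, harmonic frequencies and energies are all computed at B3LYP-D3(BJ)/def2-SVP in the gas phase; both reaction energies are differences between the separate, relaxed molecules of the two sides, product side less reactant side; throughout this class one molecule becomes two. In electronic energy the reaction energy is 1.2 kcal/mol, with zero-point energy -2.2 kcal/mol: this step's correction comes to -3.4 kcal/mol. Zero-point energy is what vibrations hold even at absolute zero; where one molecule splits, some of its vibrations turn into translation and rotation of the two parts, which takes from the product side's zero-point energy. Over all 8,144 computed steps in which one molecule becomes two, whatever their class, none larger than 24 non-hydrogen atoms, around a median of -3.8 kcal/mol, four in five of the corrections lie from -5.0 kcal/mol to -2.4 kcal/mol; so a step of no known class is estimated by its electronic reaction energy less 3.8 kcal/mol, with 1.4 kcal/mol as the margin. Within the class, over 60 counted steps, the correction has its median at -3.1 kcal/mol; -3.3 kcal/mol to -2.9 kcal/mol holds four of five; the step told here stands under that range. On a further step of the class the estimate of the reaction energy with zero-point energy is its electronic reaction energy less 3.1 kcal/mol, give or take 0.2 kcal/mol, as far as that range reaches from the median; it is the correction's spread that the margin measures: how accurate the reaction energy is at this level is another matter. Worked on this step, the rule by the count of molecules gives -2.6 kcal/mol; computed: -2.2 kcal/mol; 0.4 kcal/mol apart, inside the count's margin of 1.4 kcal/mol. Worked with the class's median, 1.2 kcal/mol less 3.1 kcal/mol comes to -1.9 kcal/mol, 0.3 kcal/mol from the computed -2.2 kcal/mol, outside the class's margin of 0.2 kcal/mol; of the two the class's rule lands nearer.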